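Reading `C[C@H:7]1[CH:1]=[C:2](c2ccccc2F)[O:6]1>>C/[CH:7]=[CH:1]/[C:2](c1ccccc1F)=[O:6]` for the bonds to be made and broken, O6-C7 is the one that breaks, and every other change lies between atoms that stay bonded to each other. As drawn, from left to right, this step is a four-electron ring opening of a 2H-oxete. The reactant is a four-membered ring of O6, C7, C1 and C2, with a double bond between C2 and C1 inside the ring. C7, the ring carbon bonded to oxygen and to C1, carries a methyl group and a hydrogen, and it is drawn as a stereocentre. C1 carries one hydrogen. C2 carries an ortho-fluorophenyl group, and O6 is bonded to it as well. The product is an open-chain aryl ketone with a carbon-carbon double bond next to the carbonyl. O6-C2 rises to a double bond, and that is the carbonyl. C2-C1 drops to a single bond. C1-C7 rises to a double bond, drawn with the methyl group and the carbonyl carbon C2 trans to each other. The stereocentre at C7 is gone in the product, where C7 is an alkene carbon bearing the methyl group and one hydrogen. The zero of every barrier is the reactant at its lowest located minimum; the level is B3LYP-D3(BJ)/def2-SVP throughout, and the kind of energy is electronic; every structure stays as optimised in the gas phase; a solvent model changes the energy alone. For this step the calculation gives a barrier of 23.0 kcal/mol in the gas phase and of 22.2 kcal/mol in a conductor-like polarizable continuum model of toluene: a change of -0.8 kcal/mol. Across the 318 steps counted in this class, the barrier shifts by a median of -0.9 kcal/mol, in eight of ten steps by -1.3 kcal/mol to -0.4 kcal/mol; this step is one of the counted; it lies within that span. If a further step of this class is in question, the class's rule gives that step's barrier in the conductor-like model of toluene as the one in the gas phase less 0.9 kcal/mol, the margin being 0.5 kcal/mol, the farthest that the span runs from its median; the margin is on the shift alone, not on how true the continuum model is; at 0.5 kcal/mol the margin is over half of the median's 0.9 kcal/mol: the rule says which way the barrier shifts rather than how far. Taking this step as the case, 23.0 kcal/mol less 0.9 kcal/mol is 22.1 kcal/mol; the barrier computed in the conductor-like model of toluene is 22.2 kcal/mol, and that leaves 0.1 kcal/mol, inside the margin; with nothing taken off the gap would be 0.8 kcal/mol.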